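The forecaster could see the structures and nothing of the calculation, neither an energy nor a length. The step as drawn is `CC(C)CC1=NS(=O)(c2cc[cH:2][cH:5][c:9]2N1)=O.F[C:6](F)F>>N1S(C2=[C:9]([C@H:5]([CH:2]C=C2)[C:6](F)(F)F)NC=1CC(C)C)(=O)=O`.

The drawing shows an addition of a small carbon radical to a ring carbon of a six-membered aromatic ring.

What do the structures show? The substrate is a benzene ring fused to a six-membered ring that holds a sulfonyl group and two nitrogens. C9 carries one of these nitrogens, and C5 is its neighbour in the benzene ring. In the product, C5 bears a hydrogen and the new trifluoromethyl group, and C2 is drawn as the radical centre. C5-C6 forms, while C2-C5 and C5-C9 drop to single bonds.

What barrier should such a step have? The forecaster reasoned that the trifluoromethyl radical would act as an electrophilic partner. It reasoned that the nitrogen on C9 would raise the electron density at C5 and would stabilize the new radical. It expected the sulfonyl group to hinder the attack only modestly. The forecaster thought that the polar match and the reactive radical would ease the electronic part of the barrier. It expected the entropy lost when two species become one to supply the main part of the free energy barrier.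

How long should the new bond be at the saddle point? The forecaster argued that the new bond should more than repay the cost to the ring. It concluded that the transition state should be early, with the forming C5-C6 bond remaining long.

Now the energies. Gas-phase free energy (298 K, 1 atm, low modes treated after Grimme) is meant, counted from the isolated molecules. The neural network potential OrbMol v2 produced both energies and geometries. For this addition the computation yields a barrier of 13.7 kcal/mol. The blind guess of 10.5 kcal/mol for the barrier turned out 3.2 kcal/mol too low. The path was followed from one starting conformer.

And the two sides of the step? They are separated by a reaction energy of -12.0 kcal/mol, between the isolated, relaxed molecules of the two sides.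

What happens to the ring bonds at the attacked carbon? The reactant has C2-C5 measuring 1.38 Å at the path's reactant end and C5-C9 measuring 1.39 Å at the start of the path. The transition state shows a C2-C5 distance of 1.41 Å at the transition state and C5-C9 measuring 1.42 Å at the saddle. The product has a C2-C5 distance of 1.50 Å at the path's product end and C5-C9 measuring 1.51 Å at the product end.

The remaining question concerns the new bond. The product carries C5-C6 of length 1.54 Å at the product end of the path. The transition state carries C5-C6 at 2.21 Å at the saddle. The guess of 2.35 Å for C5-C6 came out 0.14 Å too long. The potential approximates ωB97M-V in def2-TZVPD. The energy of the separated reactants was raised by four tenths of a kcal/mol, to match DFT on like steps.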